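Question: how high is the barrier of the step `COCC[N+:3]([B-:2](F)(F)[CH2:9][CH:6]=[CH2:5])=[CH2:7]>>COCC[N:3]([B:2](F)F)[CH2:7][CH2:5][CH:6]=[CH2:9]`, and how far does that number differ from one level of theory to another?

On the boron B2 sit two fluorines and an allyl group, attached through its methylene carbon C9, with the chain running on through C6 to the terminal methylene C5. The neighbouring nitrogen N3 carries a methoxyethyl group and a double bond to the methylene carbon C7; as drawn, N3 bears the positive formal charge and B2 the negative one. In the product C7 is bonded to C5, and C9 has become the terminal carbon of the alkene. Two bonds are at stake: C5-C7 forms and C9-B2 breaks. Along the way C5-C6 drops to a single bond, C6-C9 rises to a double bond and N3-C7 drops to a single bond, while B2 stays on N3 with its two fluorines. The step drawn here, read from left to right, is a transfer of the allyl group from boron to the imine carbon within the adduct of an allylborane with an imine, over a ring of six, giving an aminoborane. At the saddle point the reacting atoms B2, N3, C7, C5, C6 and C9 form a ring of six atoms, and its shape is a chair.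

The saddle point and the minima on both sides were optimised at B3LYP-D3(BJ)/def2-SVP, and every other level here is a single point on those geometries. What does each other level do to the barrier? What does the barrier then come to at each one, and what are the reaction energies? The setting, unless another is named: electronic energy, B3LYP-D3(BJ)/def2-SVP, the gas phase, with a barrier measured from the reactant at its lowest located minimum.

For the basis set alone, from B3LYP-D3(BJ)/def2-SVP to B3LYP-D3(BJ)/def2-TZVP//B3LYP-D3(BJ)/def2-SVP the barrier, counted from the reactant at its lowest located minimum, rises by 1.6 kcal/mol; both barriers are in electronic energy in the gas phase. Another functional enters next, and from B3LYP-D3(BJ)/def2-SVP to M06-2X/def2-TZVP//B3LYP-D3(BJ)/def2-SVP the barrier, counted from the reactant at its lowest located minimum, rises by 2.9 kcal/mol; both barriers are in electronic energy in the gas phase. With a third functional, from B3LYP-D3(BJ)/def2-SVP to ωB97M-V/def2-TZVP//B3LYP-D3(BJ)/def2-SVP the barrier, counted from the reactant at its lowest located minimum, rises by 3.6 kcal/mol; both barriers are in electronic energy in the gas phase. A fourth functional enters on the basis set of the geometry, and from B3LYP-D3(BJ)/def2-SVP to ωB97X-D/def2-SVP//B3LYP-D3(BJ)/def2-SVP the barrier, counted from the reactant at its lowest located minimum, rises by 1.7 kcal/mol; both barriers are in electronic energy in the gas phase. With that same functional on the basis set of the first comparison, from B3LYP-D3(BJ)/def2-SVP to ωB97X-D/def2-TZVP//B3LYP-D3(BJ)/def2-SVP the barrier, counted from the reactant at its lowest located minimum, rises by 3.1 kcal/mol; both barriers are in electronic energy in the gas phase.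

As for the barrier itself, on the geometries optimised at B3LYP-D3(BJ)/def2-SVP, the saddle point's and those of the minima on both sides, the barrier in electronic energy above the reactant at its lowest located minimum in the gas phase comes to 5.9 kcal/mol at B3LYP-D3(BJ)/def2-SVP, 7.5 kcal/mol at B3LYP-D3(BJ)/def2-TZVP, 8.8 kcal/mol at M06-2X/def2-TZVP, 9.5 kcal/mol at ωB97M-V/def2-TZVP, 7.6 kcal/mol at ωB97X-D/def2-SVP and 9.0 kcal/mol at ωB97X-D/def2-TZVP.

For the product, the calculation gives a reaction energy of -22.5 kcal/mol in electronic energy between the reactant and the product, each at its lowest located minimum at B3LYP-D3(BJ)/def2-SVP in the gas phase and a reaction energy of -21.9 kcal/mol in electronic energy between the reactant and the product, each at its lowest located minimum at B3LYP-D3(BJ)/def2-TZVP//B3LYP-D3(BJ)/def2-SVP in the gas phase. Next stand a reaction energy of -22.9 kcal/mol in electronic energy between the reactant and the product, each at its lowest located minimum at M06-2X/def2-TZVP//B3LYP-D3(BJ)/def2-SVP in the gas phase and a reaction energy of -22.8 kcal/mol in electronic energy between the reactant and the product, each at its lowest located minimum at ωB97M-V/def2-TZVP//B3LYP-D3(BJ)/def2-SVP in the gas phase. The remaining two are a reaction energy of -24.9 kcal/mol in electronic energy between the reactant and the product, each at its lowest located minimum at ωB97X-D/def2-SVP//B3LYP-D3(BJ)/def2-SVP in the gas phase and a reaction energy of -24.5 kcal/mol in electronic energy between the reactant and the product, each at its lowest located minimum at ωB97X-D/def2-TZVP//B3LYP-D3(BJ)/def2-SVP in the gas phase.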